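`[H]/N=[C-:9]\[NH+:3]=[N:2]/C.[CH4:4]`

Which bonds have to be made and which broken, C4-C9 and N2-H4 on the one side and C4-H4 on the other, in the step `[H]/N=[C-:9]\[NH+:3]=[N:2]/C.[CH4:4]>>[H]/N=[C:9](\[NH:3][NH:2]C)[CH3:4]`? The class of this step gathers steps that start from two molecules, drawn from a public data set and recomputed at one level, in each of which, as here, a carbon-carbon bond forms, a hydrogen-nitrogen bond forms, a carbon-hydrogen bond breaks and a nitrogen-nitrogen double bond becomes a single bond. Of a structure only the changing bonds, and which of them have an atom in common, decide on membership; 9 non-hydrogen atoms is the largest member's size.

One reactant is an open chain of four heavy atoms with a methyl group at its end. The chain begins with a nitrogen that carries one hydrogen and is double-bonded to C9. C9 carries a formal negative charge and no hydrogen, and its other neighbour is N3. N3 carries one hydrogen and a formal positive charge, and it is double-bonded to N2. N2, at the end of the chain, carries the methyl group and no hydrogen. The two formal charges stand on neighbouring atoms, C9 and N3, and the molecule as a whole is neutral. The other reactant is methane: C4 carries four hydrogens, and H4 is one of them.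

C4-H4 breaks. C4-C9 forms at the carbon with the negative charge, and N2-H4 forms at the nitrogen two bonds away from C9. N3-N2 drops to a single bond. New in the product are a methyl group on C9 and a hydrogen on N2, which now bears that hydrogen beside its own methyl group, and the drawing of the product has no formal charge on any atom.

The two barriers told here count from the separated molecules; in this class two molecules meet at the saddle point; all at B3LYP-D3(BJ)/def2-SVP, geometries and harmonic frequencies too, as ideal gases at 298.15 K and 1 atm each. Three terms lead from the electronic barrier to the free energy of activation: zero-point energy, thermal enthalpy, and minus the temperature times the entropy, each as a change. For this step the calculation gives 22.0 kcal/mol in electronic energy and 30.4 kcal/mol in free energy: its correction is +8.4 kcal/mol. +9.7 kcal/mol is the entropy term by itself: where two molecules moved and turned freely, one unit does so at the saddle point, and the rest has become vibration. +9.2 kcal/mol is the median correction over 36 of the class's steps, and +8.4 kcal/mol to +10.7 kcal/mol holds four in five of them; the step told here lies at the lower end of that range. An estimate for a further step of the class: its electronic barrier and 9.2 kcal/mol on top, give or take 1.5 kcal/mol; at least four counted steps in five bear that out. Here: 31.2 kcal/mol by the sum, 30.4 kcal/mol by the calculation: 0.8 kcal/mol apart, inside the margin.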